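I start with what the forecaster had in front of it. It had the structures, the bonds that change, the level, the medium and the question. It had no number of the calculation.

I read the drawing first: `N#Cc1cccc([N:6]=[N+:7]=[N-:2])c1.FC(F)(F)OC[C:3]#[CH:9]>>N#Cc1cccc(-[n:6]2[n:7][n:2][cH:9][c:3]2COC(F)(F)F)c1`. As drawn, from left to right, this step is a 1,3-dipolar cycloaddition of an azide to an alkyne. Partner A is `N#Cc1cccc([N:6]=[N+:7]=[N-:2])c1`, which bears N2, N6 and N7, and partner B is `[CH:9]#[C:3]COC(F)(F)F`, which bears C3 and C9.

I walk round the atoms. N6 carries the benzene ring, and that ring bears the cyano group. N7 stands between N6 and N2. C3 is the inner alkyne carbon and carries the methylene arm with the trifluoromethoxy group. C9 is the terminal alkyne carbon and carries hydrogen. Two bonds form, N6-C3 and N2-C9. The product holds a five-membered ring of three nitrogens and two carbons, with the aryl group and the ether arm on neighbouring ring atoms.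

Now the forecast, step by step. The forecaster reasoned that the cyano group would make N2 a better electrophile. It reasoned that the trifluoromethoxy group would pull some density from the alkyne. The forecaster judged that neither effect would be large. It thought that counting from the weakly bound complex would add to the barrier. The forecaster guessed a figure for the barrier from these points. It expected N2-C9 to be the shorter forming bond because it joins the two terminal atoms. It expected N6-C3 to be the longer one because it joins two substituted atoms. The forecaster pictured both distances as well beyond a full bond and the alkyne as already bending. The forecaster concluded that the transition state would be central.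

I turn to the calculation and take one item at a time. The path runs in one stage. Its saddle point has a single imaginary frequency of 423i cm-1. Of the stretching of the two forming bonds in the imaginary mode, N6-C3 makes up 32%.

In the optimised structure I find N6-C3 measuring 2.27 Å at the transition state. The forecast of 2.30 Å for N6-C3 proved 0.03 Å too long, which counts as a hit. The same structure has N2-C9 measuring 2.06 Å. The forecast of 2.15 Å for N2-C9 proved 0.09 Å too long, which counts as a hit.

How far have the bonds come? By bond order is meant the Wiberg bond order in the IAO basis, by charge the IAO charge, at B3LYP-D3(BJ)/def2-SVP. I read a bond order of 0.25 for N6-C3 at the transition state and a bond order of 0.35 for N2-C9. Inside the partners I read a bond order of 2.10 for N7-N2 and a bond order of 2.51 for C3-C9. The forming bonds come next as shares of their whole change. N6-C3 stands at 20% of its change in bond order, and N2-C9 stands at 26% of its change in bond order. On average the two forming bonds stand at 23% of their change in bond order. The blind forecast that the transition state would be central does not hold: the saddle point is early.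

Only now do I need energies. What follows is electronic energy at ωB97M-V/def2-TZVP on geometries from B3LYP-D3(BJ)/def2-SVP in the gas phase, with each barrier counted from the complex of the two partners, wherever nothing else is named. I ask what each partner pays and what their contact gives. The electronic distortion energy of partner B at B3LYP-D3(BJ)/def2-SVP in the gas phase, 9.5 kcal/mol, is smaller than that of partner A, 19.1 kcal/mol. The contact of the two comes with an electronic interaction energy of -17.6 kcal/mol between the two distorted partners at the transition state at B3LYP-D3(BJ)/def2-SVP in the gas phase. The whole step comes with a -65.6 kcal/mol reaction energy at ωB97M-V/def2-TZVP//B3LYP-D3(BJ)/def2-SVP in the gas phase, in electronic energy, between the minima at the two ends of the path.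

Last comes the height of the climb, and I read it across the levels. Level after level on the same structures (the saddle point and the minima on both sides, from B3LYP-D3(BJ)/def2-SVP), the barrier in electronic energy above the complex of the two partners in the gas phase reads 19.6 kcal/mol at B3LYP-D3(BJ)/def2-SVP, 17.9 kcal/mol at B3LYP-D3(BJ)/6-31G(d), 18.9 kcal/mol at PBE0-D3(BJ)/def2-SVP, 24.1 kcal/mol at ωB97X-D/6-311+G(d,p) and 23.8 kcal/mol at ωB97M-V/def2-TZVP. The blind forecast of 26.0 kcal/mol for the barrier in electronic energy above the complex of the two partners at ωB97M-V/def2-TZVP//B3LYP-D3(BJ)/def2-SVP in the gas phase proved 2.2 kcal/mol too high.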